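The question: for the step `[CH:4]#[N+:7][CH2-:8].C/[CH:5]=[N:3]/c1ccc(OC(F)(F)F)cc1>>C[C@H:5]1[CH:4]=[N:7][CH2:8][N:3]1c1ccc(OC(F)(F)F)cc1`, which bonds change, what does the transition state look like, and how high is the barrier?

C4-C5 and C8-N3 have to form, no bond breaks, C4-N7 drops from a triple to a double bond, and C5-N3 drops to a single bond. As drawn, from left to right, this step is a 1,3-dipolar cycloaddition of a nitrile ylide to an imine. Partner A is `[CH:4]#[N+:7][CH2-:8]`, which bears C4, N7 and C8, and partner B is `C/[CH:5]=[N:3]/c1ccc(OC(F)(F)F)cc1`, which bears N3 and C5. C4 and C8 are the outer atoms of partner A, and N7 stands between them. As drawn, N7 bears a formal positive charge and C8 a formal negative charge. C4 carries one hydrogen, and C8 is a methylene end. In partner B, C5 carries a methyl group, while N3 carries the benzene ring, which holds the trifluoromethoxy group opposite N3. The new bonds join C4 to C5 and C8 to N3. The product holds a five-membered ring.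

The drawing leaves these questions open: in how many stages do the bonds change, how far has each come at the saddle point, which partner gives up charge, what does each partner pay in distortion, and how high is the climb?

Along the path the bonds change in one stage. The optimised saddle point has 2.17 Å for C4-C5 and 2.47 Å for C8-N3 at the transition state. The product end of the path has a C4-C5 distance of 1.51 Å at the product end of the path and a C8-N3 distance of 1.46 Å.

How far has each new bond come? The charges are IAO charges and the bond orders are of Wiberg's kind, in the IAO basis, at B3LYP-D3(BJ)/def2-SVP. The bond order of C4-C5 at the transition state, 0.36, is larger than that of C8-N3, 0.19. In terms of progress, C4-C5 stands at 36% of its change in bond order at the transition state, and C8-N3 stands at 19% of its change in bond order. Among the bonds already present, the saddle point has a C5-N3 bond order of 1.54 and an N7-C8 bond order of 1.55. Where does this point lie between the two ends of the path? The two forming bonds have made 27% of their change in bond order on average, and the saddle point is early.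

Which partner gives up charge? Partner A has given up 0.21 e of charge at the transition state, and partner B has taken up 0.21 e of charge at the transition state.

What does it cost to bend each partner into shape, and how high is the barrier? Unless something else is named, barriers are counted from the separated molecules and given in enthalpy, in the gas phase, at ωB97M-V/def2-TZVP//B3LYP-D3(BJ)/def2-SVP. For the bending, the electronic distortion energy of partner B at B3LYP-D3(BJ)/def2-SVP in the gas phase, 7.3 kcal/mol, is smaller than that of partner A, 11.4 kcal/mol. On the other side of the balance, the calculation finds an electronic interaction energy of -17.2 kcal/mol between the two distorted partners at the transition state at B3LYP-D3(BJ)/def2-SVP in the gas phase. For the barrier, one set of structures, the saddle point and the minima on both sides as optimised at B3LYP-D3(BJ)/def2-SVP, gives a barrier in enthalpy above the separated molecules in the gas phase of 2.5 kcal/mol at B3LYP-D3(BJ)/def2-SVP, 3.4 kcal/mol at M06-2X/6-311+G(d,p), 2.7 kcal/mol at PBE0-D3(BJ)/def2-TZVP, 6.6 kcal/mol at ωB97X-D/def2-TZVP and 5.0 kcal/mol at ωB97M-V/def2-TZVP.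

The step closes with a -63.0 kcal/mol reaction energy in enthalpy between the separate, relaxed molecules of the two sides at ωB97M-V/def2-TZVP//B3LYP-D3(BJ)/def2-SVP in the gas phase.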